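`FC(F)(F)[C:1]#[N+:4][O-:7].FC(F)[C:9](C1CC1)=[O:3]`

At the saddle point the reacting atoms C1, N4, O7, C9 and O3 form a ring of five atoms, and the step that builds it is `FC(F)(F)[C:1]#[N+:4][O-:7].FC(F)[C:9](C1CC1)=[O:3]>>FC(F)[C@:9]1(C2CC2)[O:7][N:4]=[C:1](C(F)(F)F)[O:3]1`. The step drawn here, read from left to right, is a 1,3-dipolar cycloaddition of a nitrile oxide to a carbonyl group. C1 carries the trifluoromethyl group and is triple-bonded to N4, and N4 carries O7, which bears the negative charge. In the other molecule, C9 carries a difluoromethyl group and a cyclopropyl ring and is double-bonded to O3. Two bonds form: C1-O3 and O7-C9. O3-C9 drops to a single bond. C1-N4 is drawn triple on the left and double on the right.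

The saddle point and the minima on both sides were optimised at B3LYP-D3(BJ)/def2-SVP in the gas phase. Every other level here is a single point on those geometries. A synthetic chemist who reads a barrier wants to know which level it belongs to. How high is the barrier to this ring? How far does that number differ from level to level? And what separates the two sides of the step?

Unless something else is named, barriers are counted from the separated molecules and given in electronic energy, in the gas phase, at B3LYP-D3(BJ)/def2-SVP. Closing the ring costs, in the calculation, a barrier of 10.8 kcal/mol in electronic energy above the separated molecules at B3LYP-D3(BJ)/def2-SVP in the gas phase. The first single point gives a barrier of 15.2 kcal/mol in electronic energy above the separated molecules at B3LYP/6-31G(d)//B3LYP-D3(BJ)/def2-SVP in the gas phase. Another functional on that basis set gives a barrier of 12.6 kcal/mol in electronic energy above the separated molecules at M06-2X/6-31G(d)//B3LYP-D3(BJ)/def2-SVP in the gas phase. Changing only the basis set gives a barrier of 15.5 kcal/mol in electronic energy above the separated molecules at M06-2X/6-311+G(d,p)//B3LYP-D3(BJ)/def2-SVP in the gas phase. The third basis set brings a barrier of 17.3 kcal/mol in electronic energy above the separated molecules at M06-2X/def2-TZVP//B3LYP-D3(BJ)/def2-SVP in the gas phase. A different functional on the third basis set gives a barrier of 14.0 kcal/mol in electronic energy above the separated molecules at ωB97M-V/def2-TZVP//B3LYP-D3(BJ)/def2-SVP in the gas phase.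

Now the two ends of the step. Forming the product goes with a reaction energy that comes to -33.3 kcal/mol in electronic energy between the separate, relaxed molecules of the two sides at B3LYP-D3(BJ)/def2-SVP in the gas phase. The first single point has a reaction energy that comes to -30.9 kcal/mol in electronic energy between the separate, relaxed molecules of the two sides at B3LYP/6-31G(d)//B3LYP-D3(BJ)/def2-SVP in the gas phase. Another functional on that basis set has a reaction energy that comes to -46.6 kcal/mol in electronic energy between the separate, relaxed molecules of the two sides at M06-2X/6-31G(d)//B3LYP-D3(BJ)/def2-SVP in the gas phase. Changing only the basis set brings a reaction energy that comes to -41.2 kcal/mol in electronic energy between the separate, relaxed molecules of the two sides at M06-2X/6-311+G(d,p)//B3LYP-D3(BJ)/def2-SVP in the gas phase. The third basis set brings a reaction energy that comes to -39.6 kcal/mol in electronic energy between the separate, relaxed molecules of the two sides at M06-2X/def2-TZVP//B3LYP-D3(BJ)/def2-SVP in the gas phase. A different functional on it has a reaction energy that comes to -41.2 kcal/mol in electronic energy between the separate, relaxed molecules of the two sides at ωB97M-V/def2-TZVP//B3LYP-D3(BJ)/def2-SVP in the gas phase.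

What remains is the distance of each barrier from the one at the level of the geometry, taken in the same order as before. For the first single point, going from B3LYP-D3(BJ)/def2-SVP to B3LYP/6-31G(d)//B3LYP-D3(BJ)/def2-SVP, in electronic energy in the gas phase, raises the barrier, counted from the separated molecules, by 4.4 kcal/mol. With the second functional on that basis set, going from B3LYP-D3(BJ)/def2-SVP to M06-2X/6-31G(d)//B3LYP-D3(BJ)/def2-SVP, in electronic energy in the gas phase, raises the barrier, counted from the separated molecules, by 1.8 kcal/mol. With the second basis set, going from B3LYP-D3(BJ)/def2-SVP to M06-2X/6-311+G(d,p)//B3LYP-D3(BJ)/def2-SVP, in electronic energy in the gas phase, raises the barrier, counted from the separated molecules, by 4.7 kcal/mol. With the third basis set, going from B3LYP-D3(BJ)/def2-SVP to M06-2X/def2-TZVP//B3LYP-D3(BJ)/def2-SVP, in electronic energy in the gas phase, raises the barrier, counted from the separated molecules, by 6.5 kcal/mol. And for the closing single point, going from B3LYP-D3(BJ)/def2-SVP to ωB97M-V/def2-TZVP//B3LYP-D3(BJ)/def2-SVP, in electronic energy in the gas phase, raises the barrier, counted from the separated molecules, by 3.2 kcal/mol.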